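On seeing the structures, the forecaster thought that dihydrogen would have to add straight across the carbon-oxygen double bond of an amide, with nothing there to help it along. Partner A is `[H][H]`, which bears Ha and Hb, and partner B is `C=CC(C)(N)[C:6](N)=[O:9]`, which bears C6 and O9. Read off the drawing, C6-Hb and O9-Ha form, Ha-Hb breaks, and C6-O9 drops to a single bond, all in the same step. The reacting atoms Ha, Hb, C6 and O9 make up a ring of four atoms at the transition state. The rest stays as drawn: a second amino group sits on C6, and the neighbouring carbon carries a methyl group, an amino group and a vinyl group.

The forecaster reasoned that additions of this four-atom kind are hard to push through. It reasoned that the small, nonpolar hydrogen molecule must be stretched and polarized on the way up. The forecaster argued that the four atoms would be forced into a tight arrangement with poor overlap. The amino group on C6 was expected to make matters worse because its lone pair should be shared with the carbonyl, and the forecaster reasoned that this sharing would have to be given up. The forecaster expected all of this to make for a hard climb. The forecaster pictured Ha-Hb stretched at the transition state, and it expected O9-Ha to stay long there. The forecaster reasoned that so hard a climb would bring a late transition state with product-like character.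

Now to the calculation. What follows is electronic energy at ωB97M-V/def2-TZVP on geometries from B3LYP-D3(BJ)/def2-SVP in the gas phase wherever nothing else is named, with each barrier counted from the complex of the two partners. Start with the shape of the path: the path has a single stage. How high is the climb? On the geometries optimised at B3LYP-D3(BJ)/def2-SVP, the saddle point's and those of the minima on both sides, the barrier in electronic energy above the complex of the two partners in the gas phase comes to 66.6 kcal/mol at B3LYP-D3(BJ)/def2-SVP, 70.2 kcal/mol at M06-2X/def2-TZVP and 67.6 kcal/mol at ωB97M-V/def2-TZVP. The blind forecast of 82.0 kcal/mol for the barrier in electronic energy above the complex of the two partners at ωB97M-V/def2-TZVP//B3LYP-D3(BJ)/def2-SVP in the gas phase lies 14.4 kcal/mol over the calculated value. For the whole step the calculation has a reaction energy of -9.6 kcal/mol in electronic energy between the minima at the two ends of the path at ωB97M-V/def2-TZVP//B3LYP-D3(BJ)/def2-SVP in the gas phase.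

What does it cost to bend each molecule into its shape at the top? The electronic distortion energy of partner B at B3LYP-D3(BJ)/def2-SVP in the gas phase, 20.1 kcal/mol, is smaller than that of partner A, 51.6 kcal/mol. Once bent, the two partners feel an electronic interaction energy of -4.5 kcal/mol between the two distorted partners at the transition state at B3LYP-D3(BJ)/def2-SVP in the gas phase.

Next, the geometry, one bond at a time. The hydrogen molecule comes in with Ha-Hb at 0.76 Å at the reactant end of the path, and the saddle point has Ha-Hb at 1.34 Å at the transition state. The forecast of 1.05 Å for Ha-Hb is 0.29 Å shorter than the calculated value. On the oxygen side, the optimised saddle point has O9-Ha at 1.08 Å, and the path ends with O9-Ha at 0.98 Å at the product end of the path. The blind forecast of 1.30 Å for O9-Ha at the transition state is 0.22 Å longer than the calculated value. The carbon side remains to be read: the saddle point has C6-Hb at 2.11 Å, and the path ends with C6-Hb at 1.11 Å at the product end of the path.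

Lengths are one measure of a bond, and electron counts are another. By bond order is meant the Wiberg bond order in the IAO basis, by charge the IAO charge, at B3LYP-D3(BJ)/def2-SVP. At the saddle point the three bonds in play show C6-Hb with a bond order of 0.16 at the transition state, O9-Ha with a bond order of 0.54 and Ha-Hb with a bond order of 0.26. The old carbonyl link stands as C6-O9 with a bond order of 1.21. The hydrogen bound for carbon starts with a charge of -0.03 e on Hb at the reactant end of the path and arrives at a charge of -0.49 e on Hb at the transition state. The hydrogen bound for oxygen starts with a charge of 0.02 e on Ha at the reactant end of the path and arrives at a charge of 0.31 e on Ha at the transition state.

How far has each bond come at the top? C6-Hb has covered 17% of the way to its product bond order. O9-Ha has covered 67% of the way to its product bond order. Ha-Hb has covered 74% of the way to its product bond order. On average the three forming and breaking bonds stand at 53% of their change in bond order. The step as a whole has a synchronicity of 0.66 at the transition state. The blind forecast that the transition state would be late does not hold: the transition state is central.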